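`[CH:5]#[N+:7][CH2-:8].NC(=O)[CH:2]=[CH2:1]`

Two carbon-carbon bonds have to be made in this reaction, C5-C1 and C8-C2, and none has to be broken outright. The three-atom partner is `[CH:5]#[N+:7][CH2-:8]`. Its chain runs C5, N7, C8, with a formal positive charge on N7 and a formal negative charge on the methylene carbon C8. The other partner is `NC(=O)[CH:2]=[CH2:1]`, an alkene whose terminal methylene carbon is C1 and whose inner carbon C2 bears the primary amide group. C5 joins C1 and C8 joins C2, so a ring closes that contains C1, C2, C8, N7 and C5. The product `NC(=O)[C@H:2]1[CH2:8][N:7]=[CH:5][CH2:1]1` is a five-membered ring. In it C2 is a stereocentre that still carries the amide group, and the formal charges of the three-atom partner are gone. As drawn, C1-C2 drops to a single bond and C5-N7 drops from a triple to a double bond. The transition state of the calculation has the amide carbonyl group s-cis to the reacting C1-C2 double bond.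

The drawn structures leave several things open. How long are the two new bonds at the reactant end of the path, and how long at the product end? Where between these ends does the transition state lie? How high is the barrier? Does the ring close in one go, or is there a halt on the way?

Two conventions are needed for the journey. For the bonds, by bond order is meant the Wiberg bond order in the IAO basis, by charge the IAO charge. For the energies, barriers are counted from the complex of the two partners; unless something else is named they are given in electronic energy, in the gas phase, at B3LYP-D3(BJ)/def2-SVP.

The path is entered at its reactant end, where the quantities to look at are the two carbon-carbon distances between the partners and the bond orders that belong to them. In the calculation, at 1% of the stretch of the path in which the bonds change the electronic energy at B3LYP-D3(BJ)/def2-SVP in the gas phase is 1.4 kcal/mol above the complex of the two partners, with C5-C1 at 2.79 Å (bond order 0.07), C8-C2 at 3.01 Å (0.04).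

The next thing to look for is the top of the energy profile and its place between the ends. On this scale, the transition state lies at 33% of the stretch of the path in which the bonds change. As a verdict on its character, judged by how far the bond changes have come, the transition state is early. The height of this point is what the two partners have to pay for ring closure. The optimised saddle point corresponds to a 4.3 kcal/mol barrier in electronic energy above the complex of the two partners at B3LYP-D3(BJ)/def2-SVP in the gas phase. A single-point energy on the same geometries yields a 4.9 kcal/mol barrier in electronic energy above the complex of the two partners at ωB97M-V/def2-TZVP//B3LYP-D3(BJ)/def2-SVP in the gas phase.

Beyond the top, the question is where each of the two new bonds reaches the midpoint of its change. For the bond at the unsubstituted alkene carbon, C5-C1 is half changed at 48% of the stretch of the path in which the bonds change. For the bond at the carbon that bears the amide group, C8-C2 is half changed at 59% of that stretch. As to a possible halt on the way, the path has a single stage.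

What remains is the product end of the path. There the same two distances are read again, now as bonds within the ring, along with the energy of the system relative to the starting complex. The computed profile closes as follows: at 99% of the stretch of the path in which the bonds change the electronic energy at B3LYP-D3(BJ)/def2-SVP in the gas phase is 55.3 kcal/mol below the complex of the two partners, with C5-C1 at 1.53 Å (bond order 1.00), C8-C2 at 1.79 Å (0.87).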